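Which bonds have to be made and broken in `CC(C)(c1ccc(Br)cc1)[C:6]#[CH:8].C[S:4][OH:5]>>CC(C)(c1ccc(Br)cc1)[C:6](=[CH2:8])[S@:4](C)=[O:5]`, and what stands on each side of the arrow?

Three drawn changes answer the first part: C8-H5 forms, C6-S4 forms, and O5-H5 breaks. As drawn, from left to right, this step is a syn addition of a sulfenic acid to an alkyne over five centres, giving the vinyl sulfoxide.

The left side holds two molecules. The alkyne `[CH:8]#[C:6]C(C)(C)c1ccc(Br)cc1` is a terminal one: C8 carries a single hydrogen and is joined to C6 by the triple bond C8-C6. Beyond that triple bond, C6 carries a carbon that bears two methyl groups and a benzene ring, and the ring has bromine at the position para to its attachment. In the sulfenic acid `C[S:4][OH:5]`, S4 carries one methyl group and O5, and O5 carries H5.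

The right side holds one molecule, the vinyl sulfoxide `[CH2:8]=[C:6]([S@:4](C)=[O:5])C(C)(C)c1ccc(Br)cc1`. Its C8 is a methylene end with two hydrogens, the one it had in the alkyne and the former H5. Its C6 carries S4, C8 and the carbon with the two methyl groups and the ring. C8-C6 is drawn there as a double bond. S4 is bonded to its methyl group, to C6 and to O5, and the sulfur-oxygen link, drawn single in the acid, is drawn double in the sulfoxide. The drawing gives S4 a fixed configuration, one of the two possible at that centre.

A reaction energy is the difference between the separate, relaxed molecules of the two sides; one set of geometries, optimised at B3LYP-D3(BJ)/def2-SVP, serves both levels; all energies are electronic energies in the gas phase.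

For this step the calculation gives a reaction energy of -27.6 kcal/mol at M06-2X/def2-TZVP and of -30.4 kcal/mol at ωB97M-V/def2-TZVP; the shift is -2.8 kcal/mol.

Within the class, over 289 counted steps, the same change of level shifts the reaction energy by -2.9 kcal/mol in the median, by -3.4 kcal/mol to -2.6 kcal/mol in eight of ten; this step, one of those counted, lies inside that span.

Given a further step of the class, the class's rule gives its reaction energy at ωB97M-V/def2-TZVP as the one at M06-2X/def2-TZVP less 2.9 kcal/mol, with a margin of 0.5 kcal/mol, that span's farthest reach from its median; the margin tells how well the one level can stand in for the other in this class, not how accurate either is.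

Worked on this step, -27.6 kcal/mol less 2.9 kcal/mol makes -30.5 kcal/mol; the calculation at ωB97M-V/def2-TZVP has -30.4 kcal/mol, 0.1 kcal/mol away, inside the margin.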